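How does this small oxygen ring open up, and how high is the barrier on the way to the open chain?

Let us take it slowly and read the drawing atom by atom: `c1coc([C@@H:3]2[CH:4]=[CH:8][O:6]2)n1>>c1coc(/[CH:3]=[CH:4]/[CH:8]=[O:6])n1`. On the left, C3 carries one hydrogen and the oxazole ring, and it is bonded to O6 and to C4. C4 and C8 carry one hydrogen each and are joined by a double bond. O6 is bonded to C8 and to C3, and these links complete the small ring. That small ring holds four atoms: three carbons and one oxygen. The oxazole ring has five atoms, and it is attached through the carbon that lies between its oxygen and its nitrogen. It is drawn the same on both sides of the arrow.

Now look at the right side. The chain runs from the oxazole ring through C3, C4 and C8 to O6, and C8 with O6 is an aldehyde group. Each hydrogen stays on its carbon, and only the four labelled atoms of the small ring are involved in the changes. Compare the two sides bond by bond: O6-C3 breaks, C4-C3 rises to a double bond, C8-C4 drops to a single bond, and O6-C8 rises to a double bond.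

As drawn, from left to right, this step is a four-electron ring opening of a 2H-oxete.

That leaves some questions open. How high is the barrier? Where along the path does the transition state lie? How far has O6-C3 come by then? And does the path pass through any intermediate stage?

We need two conventions for the numbers. Barriers are counted from the minimum at the reactant end of the path; unless something else is named they are given in electronic energy, in the gas phase, at B3LYP-D3(BJ)/def2-SVP. Bond orders are Wiberg bond orders in the IAO basis.

Let us walk along the path from the reactant end, stopping once on the climb. The bond to look at there is O6-C3, the one bond that breaks. 28% into the stretch of the path in which the bonds change, the electronic energy at B3LYP-D3(BJ)/def2-SVP in the gas phase stands at 13.8 kcal/mol above the minimum at the reactant end of the path; O6-C3 is 1.79 Å long (bond order 0.72).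

Next, look for the top of the climb. The transition state comes at 50% of the stretch of the path in which the bonds change. Judged by how far the bond changes have come, the transition state is central. And the breaking bond? O6-C3 reaches half of its change at 53% of the stretch of the path in which the bonds change.

How high is that top? The climb comes out as a barrier of 17.1 kcal/mol in electronic energy above the minimum at the reactant end of the path at B3LYP-D3(BJ)/def2-SVP in the gas phase. Beside it stands a barrier of 22.5 kcal/mol in electronic energy above the minimum at the reactant end of the path at ωB97M-V/def2-TZVP//B3LYP-D3(BJ)/def2-SVP in the gas phase. What about the shape of the whole profile? The path runs in one stage.

Now cross to the other side of the top and return to the same bond. What is left of O6-C3 there, and where does the energy stand? 96% into the stretch of the path in which the bonds change, the electronic energy at B3LYP-D3(BJ)/def2-SVP in the gas phase stands at 3.5 kcal/mol above the minimum at the reactant end of the path; O6-C3 is 2.24 Å long (bond order 0.13). The point at 96% of that stretch is not the path's end: its energy stands 39.2 kcal/mol above the minimum at the product end of the path. The step has a reaction energy of -35.7 kcal/mol in electronic energy between the minima at the two ends of the path at B3LYP-D3(BJ)/def2-SVP in the gas phase.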